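`COC(=O)CC[C:5](=[O:3])[CH2:4][SiH3:7]>>COC(=O)CC[C:5]([O:3][SiH3:7])=[CH2:4]`

`CC(C)CC[C:5](=[O:3])[CH2:4][SiH3:7]>>CC(C)CC[C:5]([O:3][SiH3:7])=[CH2:4]`

The two reactions drawn here belong to one class: read from left to right, each is a 1,3-shift of a silyl group from carbon to oxygen.

The one change between the two starting materials is a single group: (methoxycarbonyl)methyl in the (methoxycarbonyl)methyl member, isobutyl in the isobutyl member. The rest of the drawing is the same. Each molecule is a ketone, with the carbonyl carbon C5 double-bonded to O3. On one side C5 bears the methylene carbon C4, and C4 carries the silyl group through Si7. On the other side C5 bears an unlabelled methylene carbon, and that carbon holds the changed group. The changed group stands neither on a reacting atom nor next to one: that unlabelled methylene lies between it and C5. In the (methoxycarbonyl)methyl member the group is a methylene joined to the carbonyl carbon of a methyl ester. In the isobutyl member it is a methylene joined to a carbon with two methyl groups. In both reactions Si7-O3 forms and Si7-C4 breaks. C5-O3 drops to a single bond, and C4-C5 rises to a double bond. Neither the ester group nor the isobutyl group changes a bond. Each product is a silyl enol ether: O3 carries the silyl group, and C4 is now a terminal methylene on C5.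

Gaps of 1.0 kcal/mol or less are left uncalled; every barrier below is an electronic energy at B3LYP-D3(BJ)/def2-SVP; a barrier means, for both members, the height above the reactant at its lowest located minimum; the energies in both media rest on the geometries optimised in the gas phase. In the gas phase, the (methoxycarbonyl)methyl member has a barrier of 32.2 kcal/mol and the isobutyl member one of 33.0 kcal/mol; at 0.8 kcal/mol apart the two are too close to call. In a conductor-like polarizable continuum model of acetonitrile one finds a barrier of 32.0 kcal/mol for the (methoxycarbonyl)methyl member and of 33.6 kcal/mol for the isobutyl member; between the two lies a gap of 1.6 kcal/mol, the (methoxycarbonyl)methyl member being the lower. The change from the gas phase to the conductor-like model of acetonitrile moves the (methoxycarbonyl)methyl member's barrier by -0.2 kcal/mol and the isobutyl member's by +0.6 kcal/mol: the gap (the isobutyl member's barrier less the (methoxycarbonyl)methyl member's) goes from +0.8 kcal/mol to +1.6 kcal/mol and so moves by 0.8 kcal/mol. Over 150 counted pairs, made of 150 reactions of this class, a barrier's move has a median size of 0.7 kcal/mol, a gap's move one of 0.5 kcal/mol, and eight of ten gaps move by no more than 1.0 kcal/mol; of the 98 pairs whose gap is called in the gas phase, the order in the conductor-like model of acetonitrile is the same in 89, the reverse in none and too close to call in 9; this pair is among those counted. With a further pair of the class in view, take the gap in the gas phase as the estimate of the gap in the conductor-like model of acetonitrile, usually to within 1.0 kcal/mol; the barriers themselves move somewhat further: 0.7 kcal/mol in the median against 0.5 kcal/mol, less than twice as far; these numbers leave aside how near the continuum model comes to the truth. This pair's gap moves by 0.8 kcal/mol, within the allowance of 1.0 kcal/mol; the order of the two is too close to call in the gas phase and called in the conductor-like model of acetonitrile, with the (methoxycarbonyl)methyl member the lower.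

How often such an estimate holds was counted on some computed cases of the class; for further cases it may hold less often.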